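A: Start from the reactant as drawn, `CC[C@@H:5]([C:6](C)=[O:8])[Si:4](C)(C)C`. C5 carries an ethyl group, a hydrogen, the trimethylsilyl group through Si4, and the acetyl carbon C6. C6 bears a methyl group and is doubly bonded to O8.

B: And the product?

A: `CC/[CH:5]=[C:6](/C)[O:8][Si:4](C)(C)C`. Silicon now sits on oxygen. Si4-O8 forms and Si4-C5 breaks. C5-C6 rises to a double bond, and C6-O8 drops to a single bond. The three methyl groups on silicon stay where they are.

B: So the silyl group passes from carbon to the carbonyl oxygen within one molecule. Where do the geometries come from?

A: The saddle point and the minima on both sides were optimised at B3LYP-D3(BJ)/def2-SVP in the gas phase. Each other level is a single point on those structures.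

B: Then the open questions are these. How high is the barrier at the geometry's own level? What does each of the other levels give for it? By how much does each differ from the starting value, and in which direction?

A: The convention comes ahead of any value: energies are given in electronic energy at B3LYP-D3(BJ)/def2-SVP in the gas phase, unless something else is named, and a barrier is counted from the reactant at its lowest located minimum.

B: Good. The barriers, then.

A: For the silyl shift, with the saddle point and the minima on both sides kept as optimised at B3LYP-D3(BJ)/def2-SVP, the barrier in electronic energy above the reactant at its lowest located minimum in the gas phase comes to 37.8 kcal/mol at B3LYP-D3(BJ)/def2-SVP, 37.0 kcal/mol at B3LYP/def2-SVP, 36.7 kcal/mol at B3LYP-D3(BJ)/6-31G(d), 36.5 kcal/mol at PBE0-D3(BJ)/def2-SVP and 40.4 kcal/mol at ωB97X-D/6-311+G(d,p).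

B: And the energy of the reaction itself?

A: At the geometry's own level the calculation finds a -8.8 kcal/mol reaction energy in electronic energy between the separate, relaxed molecules of the two sides at B3LYP-D3(BJ)/def2-SVP in the gas phase. The next level has a -11.3 kcal/mol reaction energy in electronic energy between the separate, relaxed molecules of the two sides at B3LYP/def2-SVP//B3LYP-D3(BJ)/def2-SVP in the gas phase. With the other basis set there is a -8.6 kcal/mol reaction energy in electronic energy between the separate, relaxed molecules of the two sides at B3LYP-D3(BJ)/6-31G(d)//B3LYP-D3(BJ)/def2-SVP in the gas phase. Then comes a -6.8 kcal/mol reaction energy in electronic energy between the separate, relaxed molecules of the two sides at PBE0-D3(BJ)/def2-SVP//B3LYP-D3(BJ)/def2-SVP in the gas phase. The remaining level yields a -4.7 kcal/mol reaction energy in electronic energy between the separate, relaxed molecules of the two sides at ωB97X-D/6-311+G(d,p)//B3LYP-D3(BJ)/def2-SVP in the gas phase.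

B: Now the shifts of the barrier, in that same order of levels.

A: To begin, going from B3LYP-D3(BJ)/def2-SVP to B3LYP/def2-SVP//B3LYP-D3(BJ)/def2-SVP, in electronic energy in the gas phase, moves the barrier, counted from the reactant at its lowest located minimum, by 0.8 kcal/mol, which counts as about the same. With the basis set exchanged, going from B3LYP-D3(BJ)/def2-SVP to B3LYP-D3(BJ)/6-31G(d)//B3LYP-D3(BJ)/def2-SVP, in electronic energy in the gas phase, lowers the barrier, counted from the reactant at its lowest located minimum, by 1.1 kcal/mol.

B: And the two remaining levels?

A: Going from B3LYP-D3(BJ)/def2-SVP to PBE0-D3(BJ)/def2-SVP//B3LYP-D3(BJ)/def2-SVP, in electronic energy in the gas phase, lowers the barrier, counted from the reactant at its lowest located minimum, by 1.3 kcal/mol. Finally, going from B3LYP-D3(BJ)/def2-SVP to ωB97X-D/6-311+G(d,p)//B3LYP-D3(BJ)/def2-SVP, in electronic energy in the gas phase, raises the barrier, counted from the reactant at its lowest located minimum, by 2.6 kcal/mol.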